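The forecaster could see two drawn structures, the list of bonds that change, and the method to be used. It could see no energy, no distance and no bond order. The starting material is `C=NC(C)C`, an imine with an isopropyl group on nitrogen and a methylene end on the other side of the double bond. The product is `C=[NH+][C-](C)C`. With labels the step reads `C[CH:3](C)[N:2]=[CH2:9]>>C[C-:3](C)[NH+:2]=[CH2:9]`. H3 starts on C3, the carbon that carries the two methyl groups. That carbon is joined directly to N2. In the step C3-H3 breaks and N2-H3 forms. As drawn, the product has a formal negative charge on C3 and a formal positive charge on N2, while the starting imine has no formal charge anywhere. C3, N2 and H3 make a ring of three atoms at the transition state, and C9 stays outside it.

From that picture the forecaster reasoned in two strands. The forecaster argued that a hydrogen passing between two neighbouring atoms would have to leave C3 at an awkward angle. It reasoned that overlap at the saddle point should then be poor, so that the climb should be costly for that cause alone. The second strand concerned the product. The forecaster thought that two methyl groups would push electron density toward a carbon that already bears the negative charge, and that the positive nitrogen would get only limited help from its methylene neighbour. It reasoned that nothing in a gas-phase model would soften the separation of charge, so the product should lie high above the imine. The forecaster concluded that such an energy-demanding step should move the saddle point toward the product side. The hydrogen was expected to be pulled well away from C3 there and to sit already fairly close to N2. On those two strands the forecaster guessed a barrier, two distances and a position for the transition state.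

Now the geometry, taken one bond after the other. The bond that has to go begins as an ordinary bond from carbon to hydrogen: the optimised imine has a C3-H3 distance of 1.11 Å at the reactant end of the path. At the top of the path the same pair of atoms shows a C3-H3 distance of 1.45 Å at the transition state. For this breaking bond, the forecast of 1.42 Å for C3-H3 came out 0.03 Å too short, which counts as a hit.

The new bond is judged against where it ends up. In the calculation the finished product carries an N2-H3 distance of 1.02 Å at the product end of the path, and the saddle point has an N2-H3 distance of 1.17 Å at the transition state. The forecast of 1.28 Å for N2-H3 came out 0.11 Å too long, which counts as a hit.

Distances tell only part of how far a hydrogen has moved over, and bond orders give a second view. A word on definitions is needed here: the charges are IAO charges and the bond orders are of Wiberg's kind, in the IAO basis, at B3LYP-D3(BJ)/def2-SVP. By that count the hydrogen is shared between its two partners, with a bond order of 0.32 for C3-H3 at the transition state and a bond order of 0.54 for N2-H3. Expressed as progress, C3-H3 stands at 65% of its change in bond order, and N2-H3 stands at 61% of its change in bond order. The two heavy-atom bonds around nitrogen are touched as well: the computed structure has a bond order of 1.19 for C3-N2 and a bond order of 1.55 for C9-N2. On the shape of the path, along the path the bonds change in one stage. As to where the saddle point lies along it, the blind forecast that the transition state would be late holds: the saddle point is late.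

What remains is the cost. For the energies, the level is ωB97M-V/def2-TZVP//B3LYP-D3(BJ)/def2-SVP in the gas phase and the energies are given in electronic energy, unless something else is named; a barrier is counted from the minimum at the reactant end of the path. The two ends of the path are separated by a 30.2 kcal/mol reaction energy in electronic energy between the minima at the two ends of the path at ωB97M-V/def2-TZVP//B3LYP-D3(BJ)/def2-SVP in the gas phase. Getting H3 across from C3 to N2 takes a barrier of 68.2 kcal/mol in electronic energy above the minimum at the reactant end of the path at ωB97M-V/def2-TZVP//B3LYP-D3(BJ)/def2-SVP in the gas phase. Against that figure, the blind forecast of 72.0 kcal/mol for the barrier in electronic energy above the minimum at the reactant end of the path at ωB97M-V/def2-TZVP//B3LYP-D3(BJ)/def2-SVP in the gas phase came out 3.8 kcal/mol too high.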